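Note to self, read the drawing slowly: `c1cc(O)ccc1C(=O)N(C)[C@@H]1[C@H](N(C)C[CH:8]=[CH2:4])CCCC1.C1CCC([C:5]#[N+:2][O-:1])CC1>>C1CCCCC1[C:5]1[CH2:4][C@H:8](CN(C)[C@@H]2CCCC[C@@H]2N(C(=O)c2ccc(cc2)O)C)[O:1][N:2]=1`. In the substrate, C8 carries the methylene that ties it to a tertiary amine nitrogen, and C4 is a bare terminal methylene. That nitrogen also bears a methyl and a cyclohexane ring, and the neighbouring ring carbon holds an amide of a hydroxybenzoyl group. In the cyclohexyl nitrile oxide, C5 carries the cyclohexyl group and a triple bond to N2; N2 has the formal plus, O1 the formal minus.

As drawn, the step is a cycloaddition of a nitrile oxide to a terminal alkene.

In the product, C4-C5 and C8-O1 form, C4-C8 drops to a single bond, and the triple bond C5-N2 is drawn as a double bond; nothing on the drawing breaks. The product holds a five-membered ring with the nitrogen and the oxygen side by side.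

Open questions. How far apart are these atoms at the transition state? Is one new bond further along than the other? Which partner gives up charge? How high is the climb, and where does the step come out? Behind both energies and geometries stands a neural network potential, OrbMol v2. The potential was built to copy ωB97M-V/def2-TZVPD. A small network trained on related steps at the potential's target DFT level corrected geometries and energies alike.

Distances come first. The calculation finds lengths of 2.17 Å for C4-C5 and 2.30 Å for C8-O1 at the saddle. For comparison, the product has C4-C5 measuring 1.50 Å at the product end of the path and a C8-O1 distance of 1.45 Å at the product end of the path.

Before any bond orders, a note: GFN2-xTB provided charges and Wiberg bond orders. The new bonds appear as C4-C5 with a bond order of 0.26 in the transition state and C8-O1 with a bond order of 0.18. Beside these stand C4-C8 with a bond order of 1.71, C5-N2 with a bond order of 2.12 and N2-O1 with a bond order of 1.34.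

On the partners, the substrate has given up electron density at the saddle point, and the cyclohexyl nitrile oxide has taken up electron density at the transition state.

Now the energies: barriers count from the separated molecules, as gas-phase electronic energy. The computation finds a barrier that comes to 7.3 kcal/mol. On the balance of the whole step, the computed value is a -54.3 kcal/mol reaction energy, between the separate, relaxed molecules of both sides. The barrier rests on a single initial conformer.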